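Notes to self, reading straight off the drawing: `C[C:8]#[N+:5][CH2-:3].CC[C:7](C(F)F)=[O:9]>>CC[C@:7]1(C(F)F)[C:8](C)=[N:5][CH2:3][O:9]1`. C8 carries a methyl group and is triply bonded to N5, which bears the formal positive charge; C3, on the other side of N5, is a methylene end with the formal negative charge. C7 carries an ethyl group and a difluoromethyl group and is doubly bonded to O9.

As drawn, from left to right, this step is a 1,3-dipolar cycloaddition of a nitrile ylide to a carbonyl group.

Partner A is `[CH2-:3][N+:5]#[C:8]C`, which bears C3, N5 and C8, and partner B is `CC[C:7](=[O:9])C(F)F`, which bears C7 and O9. Two bonds form, C8-C7 and C3-O9, and the ring they close has five members: C7, C8, N5, C3 and O9. C7-O9 drops to a single bond, and C8-N5 drops to a double bond. Open questions for the saddle point: how long are the new bonds there, how far has each come, which partner gives electrons, what does the bending of each partner cost, and how high is the barrier?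

The optimised structure has C8-C7 at 2.14 Å and C3-O9 at 2.50 Å at the transition state. The new bonds finish as C8-C7 at 1.54 Å at the product end of the path and C3-O9 at 1.43 Å. The charges are IAO charges and the bond orders are of Wiberg's kind, in the IAO basis, at B3LYP-D3(BJ)/def2-SVP. Next, how far each has come: C8-C7 has made 29% of its change in bond order at the transition state, and C3-O9 has made 13% of its change in bond order. On average the two forming bonds stand at 21% of their change in bond order, and the saddle point is early. And the bond orders of C7-O9 and C3-N5 at that point? The structure has a bond order of 1.59 for C7-O9 at the transition state and a bond order of 1.60 for C3-N5.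

Convention for everything from here on: unless something else is named, an energy here is an electronic energy at ωB97M-V/def2-TZVP on geometries from B3LYP-D3(BJ)/def2-SVP in the gas phase, and a barrier is counted from the complex of the two partners. Which partner gives electrons? Partner A has given up 0.31 e of charge at the transition state, and partner B has taken up 0.31 e of charge at the transition state. The frontier orbitals belong beside that: the gap from the HOMO of partner A to the LUMO of partner B at B3LYP-D3(BJ)/def2-SVP, 4.0 eV, is smaller than the gap from the HOMO of partner B to the LUMO of partner A at B3LYP-D3(BJ)/def2-SVP, 7.3 eV.

Then the cost of bending each partner into shape: the electronic distortion energy of partner B at B3LYP-D3(BJ)/def2-SVP in the gas phase, 9.6 kcal/mol, is larger than that of partner A, 8.1 kcal/mol. Set against that cost comes an electronic interaction energy of -24.5 kcal/mol between the two distorted partners at the transition state at B3LYP-D3(BJ)/def2-SVP in the gas phase.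

How high is the barrier, then? The calculation gives a 1.5 kcal/mol barrier in electronic energy above the complex of the two partners at ωB97M-V/def2-TZVP//B3LYP-D3(BJ)/def2-SVP in the gas phase. Where does the step end? The path finishes with a reaction energy of -59.0 kcal/mol in electronic energy between the minima at the two ends of the path at ωB97M-V/def2-TZVP//B3LYP-D3(BJ)/def2-SVP in the gas phase.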